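Note to self on this one. What the forecaster could see: the structures, the bonds that change, the level and the medium. What it could not see: any number of the calculation.

The step as drawn: `CC(C)(C)O[C@@](Oc1ccccc1)([N@H+:9]1C[C@@H](CNC(=O)c2ccccc2Cl)C[C@H]1CNC(=O)c1ccccc1)[O-:4].c1c[c:6]([nH:1]cc1)=[O:7]>>c1cc(C(NC[C@@H]2C[N:9]([C@]([OH:4])(Oc3ccccc3)OC(C)(C)C)[C@@H](C2)CNC(=O)c2ccccc2)=O)c(Cl)cc1.[n:1]1cccc[c:6]1[OH:7]`.

Reading the left side, one tetrahedral carbon bears four heteroatoms: the tert-butoxy oxygen, the phenoxy oxygen, O4 with a negative charge, and the ring nitrogen N9 with H9 and a positive charge. The pyridone has H1 on N1 and the carbonyl oxygen O7 on C6. On the right, O4 bears the former H1, N9 is neutral, O7 bears the former H9, and N1 has lost its hydrogen. Two bonds form, O4-H1 and H9-O7, and two break, N9-H9 and N1-H1.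

The step is a proton relay via 2-pyridone that turns a zwitterionic tetrahedral adduct into the neutral form.

Now the forecast, energy part. The forecaster argued that O4 should be a strong base and that N9 should hold a strongly acidic proton. It reasoned that neutralising both charges should be strongly downhill even with the cost of the hydroxypyridine tautomer. It expected the barrier to come only from reorganising a ring that the two molecules should have preorganised. Zero-point effects of the moving protons should lower that barrier further, the forecaster assumed.

Then the geometry part. The forecaster pictured O4 pulling H1 first because it judged O4 the strongest base present. That should leave O7 increasingly anionic, and O7 should then draw H9 off N9. The forecaster expected a clearly stretched N9-H9 at the highest point, with H9 nearer N9 than O7, since an exergonic step should have an early transition state for the second proton. It also expected H9-O7 to be short but not a full bond.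

Over to the numbers. Gas-phase free energy (low modes after Grimme, 1 atm and 298 K) is meant, measured from the starting minimum, unless noted; in that minimum the molecules lie together as one complex. The neural network potential OrbMol v2 gave the energies and geometries.

The height of the step comes out as a barrier of 2.6 kcal/mol. The blind guess of 3.0 kcal/mol for the barrier was 0.4 kcal/mol too high. The path was followed from a single starting conformer.

On to the bonds. The bond orders are Wiberg values, taken from GFN2-xTB.

H1 comes up next. On the nitrogen side the calculation gives N1-H1 at 1.05 Å at the reactant end of the path and N1-H1 at 1.38 Å at the saddle. On the oxygen side the same proton shows O4-H1 of length 1.13 Å in the transition structure and O4-H1 at 1.00 Å at the path's product end. The saddle point carries a bond order of 0.33 for N1-H1 in the transition structure and a bond order of 0.53 for O4-H1.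

For H9, the same picture carries a bond order of 0.64 for N9-H9 and a bond order of 0.25 for H9-O7. In the pyridone ring, the saddle point has a bond order of 1.37 for O7-C6.

Lengths around H9 come last. The optimised structures place N9-H9 at 1.05 Å at the reactant end and N9-H9 at 1.13 Å at the saddle point. The forecast of 1.18 Å for N9-H9 ended up 0.05 Å too long.

Across on the pyridone oxygen, the computed values are H9-O7 at 1.00 Å at the end of the path and H9-O7 at 1.42 Å at the saddle point. The forecast of 1.40 Å for H9-O7 came out 0.02 Å too short. The potential mimics ωB97M-V in def2-TZVPD. The energy of the saddle point was lowered by three tenths of a kcal/mol, a correction fitted to DFT on related steps.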